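Take the reaction as drawn, and read off what sits at its reacting atoms: `O=[S@:2](C(F)F)[O:5][CH2:1][CH:9]=[CH2:3]>>O=[S@@:2](C(F)F)([CH2:3][CH:9]=[CH2:1])=[O:5]`. As drawn, from left to right, this step is a [2,3] rearrangement of an allyl sulfinate to an allyl sulfone. What does the sulfur carry on the left? S2 bears a doubly bonded oxygen, a difluoromethyl group and O5, and O5 links it to the methylene carbon C1 of the allyl chain. C1 is joined to C9, and C9 is double-bonded to the terminal methylene carbon C3. What do you find on the right? S2 carries two doubly bonded oxygens, the difluoromethyl group and C3. Which bonds change? C3-S2 forms and C1-O5 breaks. O5-S2 rises to a double bond, C9-C1 rises to a double bond, and C3-C9 drops to a single bond. At the saddle point the reacting atoms form a ring of five atoms. The structures are the gas-phase ones throughout, and a solvent model is laid on them in single-point calculations; the barriers told here are electronic energies, all at B3LYP-D3(BJ)/def2-SVP; the zero of every barrier is the reactant at its lowest located minimum. For this step the calculation gives a barrier of 31.1 kcal/mol in a conductor-like polarizable continuum model of acetonitrile and of 31.5 kcal/mol in the SMD (solvation model based on density) continuum model of acetonitrile; that makes a shift of +0.4 kcal/mol. In the class as counted, 96 steps, eight of ten shifts lie from +0.3 kcal/mol to +0.9 kcal/mol, around a median of +0.5 kcal/mol; this step is one of the counted; it lies within that span. If a further step of this class is in question, its barrier in the conductor-like model of acetonitrile plus 0.5 kcal/mol stands for the one in the SMD model of acetonitrile, in most cases within 0.4 kcal/mol, the span's greatest distance from the median; the margin is as wide as the shift scatters in the class and says nothing of a model's accuracy; the margin of this class is larger than half of its median shift (0.4 kcal/mol against 0.5 kcal/mol): in eight of ten counted steps the barrier shifts the same way, by +0.3 kcal/mol at one end and +0.9 kcal/mol at the other. With this step's own numbers the rule reads 31.1 kcal/mol plus 0.5 kcal/mol, or 31.6 kcal/mol, while the SMD model of acetonitrile gives 31.5 kcal/mol; the two lie 0.1 kcal/mol apart, inside the margin; without the 0.5 kcal/mol of the rule the gap is 0.4 kcal/mol.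

How often such an estimate holds was counted on some computed cases of the class; for further cases it may hold less often.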